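The methoxymethyl member is `COC[C:7](=[O:4])[CH:1]=[C:10]=[O:3].C[C:8]#[CH:6]>>COC[c:7]1[o:4][cH:6][c:8](C)[c:10](=[O:3])[cH:1]1`, and the 4-pyridyl member is `c1cc([C:7]([CH:1]=[C:10]=[O:3])=[O:4])ccn1.C[C:8]#[CH:6]>>C[c:8]1[c:10](=[O:3])[cH:1][c:7](-c2ccncc2)[o:4][cH:6]1`. Taken from left to right as drawn, the one reaction is a [4+2] cycloaddition of an alpha-oxoketene with an alkyne to a 4H-pyran-4-one and so is the other.

Both reactions use the same alkyne partner, propyne, whose triple bond runs between C6, which carries a hydrogen, and C8, which carries the methyl group. Both also use the same reacting chain in the other partner: O4 is double-bonded to C7, C7 is singly bonded to C1, C1 is double-bonded to C10, and C10 is double-bonded to O3. Each left-hand side holds two separate molecules. Each right-hand side holds one molecule, with a six-membered ring of five carbons and one oxygen. On that side two new bonds stand in both members: O4-C6 forms and C10-C8 forms. No pair of bonded atoms is parted. O4-C7 drops to a single bond, C1-C10 drops to a single bond, and C7-C1 rises to a double bond. C6-C8, triple on the left-hand side, is a double bond on the right-hand side.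

The one group changed is the one on C7. The methoxymethyl member has a methoxymethyl group there, joined through its methylene carbon; the 4-pyridyl member has a 4-pyridyl group, joined through the ring carbon opposite the pyridine nitrogen. On the left-hand side the group sits directly on C7, an atom whose bonds change. On the right-hand side it sits on that atom still, now a ring carbon between O4 and C1.

Either member's reaction energy is a difference between the separate, relaxed molecules of the two sides: right-hand side less left-hand side; the four numbers rest on the structures optimised at B3LYP-D3(BJ)/def2-SVP; the reaction energies compared are electronic ones, for the gas phase; which member has the lower, that is the more negative, reaction energy is said only for differences above 1.0 kcal/mol. The reaction energies at M06-2X/def2-TZVP are -53.9 kcal/mol (the methoxymethyl member) and -56.6 kcal/mol (the 4-pyridyl member): a difference of 2.7 kcal/mol, and the 4-pyridyl member lies lower. For the reaction energy at ωB97M-V/def2-TZVP the calculation returns -53.5 kcal/mol for the methoxymethyl member and -56.1 kcal/mol for the 4-pyridyl member, so that the 4-pyridyl member lies 2.6 kcal/mol lower. On paper, the 4-pyridyl member's reaction forwards and the methoxymethyl member's backwards add up to an exchange, whose energy is the 4-pyridyl member's reaction energy less the methoxymethyl member's. Between M06-2X/def2-TZVP and ωB97M-V/def2-TZVP the shifts in reaction energy are +0.4 kcal/mol for the methoxymethyl member, +0.5 kcal/mol for the 4-pyridyl member; the difference between the two changes by 0.1 kcal/mol, from -2.7 kcal/mol to -2.6 kcal/mol. In this class, where 333 pairs of 229 reactions are counted, the median shift of a reaction energy is 0.5 kcal/mol in size, the median change of a difference 0.3 kcal/mol; eight in ten differences change by 0.6 kcal/mol or less; ranking is possible at M06-2X/def2-TZVP for 214 pairs: at ωB97M-V/def2-TZVP the ranking comes out the same in 202, opposite in none, too close to call in 12; this pair is part of that count. Given a further pair from this class, the difference at ωB97M-V/def2-TZVP can be put equal to the one at M06-2X/def2-TZVP, a rule that is off by 0.6 kcal/mol or less eight times out of ten; of the 214 ranked pairs the ranking survives in 202; the 0.3 kcal/mol of a difference compares with 0.5 kcal/mol for a reaction energy on its own: larger, though not double; the accuracy of either level is not what these counts test. The rule, applied to this pair, misses by 0.1 kcal/mol, within the 0.6 kcal/mol allowed; the 4-pyridyl member stays the lower member, at M06-2X/def2-TZVP and at ωB97M-V/def2-TZVP.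

How often such an estimate holds was counted on some computed cases of the class; for further cases it may hold less often.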